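Groups at the reacting atoms first, straight from the drawing: `O=C1CC[N+:3](=[CH2:1])[N-:6]1.C=CC[CH:7]=[CH2:5]>>C=CC[C@H:7]1[CH2:1][N:3]2CCC(=O)[N:6]2[CH2:5]1`. The step drawn here, read from left to right, is a 1,3-dipolar cycloaddition of an azomethine imine to an alkene.

The azomethine imine `[CH2:1]=[N+:3]1CCC(=O)[N-:6]1` is a five-membered ring with two neighbouring nitrogens, a ring carbonyl and two methylene groups. Reacting atoms on this side: C1 is an exocyclic methylene carbon, double-bonded to N3, and N3 carries the formal plus charge. N6 carries the formal minus charge and is bonded directly to the carbonyl carbon. The other partner, `C=CC[CH:7]=[CH2:5]`, is an open five-carbon chain with a terminal double bond at each end. One of those double bonds reacts: C7-C5, where C5 is the bare methylene end and C7 is the carbon bearing the allyl group.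

On the product side stands `C=CC[C@H:7]1[CH2:1][N:3]2CCC(=O)[N:6]2[CH2:5]1`, one molecule with two five-membered rings sharing the nitrogen-nitrogen bond. C1-C7 forms and N6-C5 forms, two new bonds in the same step. C1-N3 drops to a single bond, and C7-C5 drops to a single bond. Both formal charges are gone: N3 and N6 are neutral as drawn in the product. C7 is now a stereocentre, drawn with one defined configuration.

For both reaction energies the reactant side's energy is taken off the product side's: a difference between the separate, relaxed molecules of the two sides; geometries, harmonic frequencies and energies are all computed at B3LYP-D3(BJ)/def2-SVP in the gas phase; in this class two molecules become one; each species counts as an ideal gas at 1 atm, 298.15 K. This step's reaction energy: -43.6 kcal/mol in electronic energy, -25.1 kcal/mol in free energy; the correction is +18.5 kcal/mol. The entropy term alone comes to +14.6 kcal/mol: the product is one molecule where two moved and turned freely, and that motion is now vibration; the remaining +3.9 kcal/mol of the correction comes from zero-point energy and thermal enthalpy. Across all classes, over 22,021 computed steps in which two molecules become one (none larger than 28 non-hydrogen atoms), +18.1 kcal/mol is the median correction, and from +16.1 kcal/mol to +19.7 kcal/mol lie four in five; for a step whose class is not counted, that gives: electronic reaction energy plus 18.1 kcal/mol, margin 2.0 kcal/mol. That count is mostly of cycloadditions, though, and a whole class of any kind can lie outside its margin, often at about 15 kcal/mol. In this one class 238 steps are counted: median correction +18.7 kcal/mol, four fifths of them between +17.7 kcal/mol and +19.7 kcal/mol; this step lies inside that range. For a further step of the class: add 18.7 kcal/mol to its electronic reaction energy to obtain the one in free energy; margin 1.0 kcal/mol, that range's farthest reach from its median; a margin here is on the correction alone, not on the reaction energy's own accuracy. Worked on this step, the rule by the count of molecules gives -25.5 kcal/mol; computed: -25.1 kcal/mol; 0.4 kcal/mol apart, inside the count's margin of 2.0 kcal/mol. With the class's median instead, -43.6 kcal/mol plus 18.7 kcal/mol makes -24.9 kcal/mol, 0.2 kcal/mol away from the computed -25.1 kcal/mol, inside the class's margin of 1.0 kcal/mol; here the class's rule comes nearer.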